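The ring of atoms to watch: at the saddle point of `C[C:1]([CH:2]=[CH2:6])=[CH2:8].Brc1ccc(C[CH:9]=[O:7])cc1>>C[C:1]1=[CH:2][CH2:6][O:7][C@@H:9](Cc2ccc(Br)cc2)[CH2:8]1` the reacting atoms form a ring of six atoms, C8, C1, C2, C6, O7 and C9, and the transition state is endo. Reading the drawing atom by atom: in the left molecule C8 is double-bonded to C1, C1 carries the methyl group and is joined to C2, and C2 is double-bonded to C6. In the right molecule C9 is double-bonded to O7 and carries a methylene group that leads to the bromophenyl ring. Two bonds form, C8-C9 and C6-O7. C9-O7 drops to a single bond, as do C8-C1 and C2-C6, and C1-C2 rises to a double bond. The product is a ring of six atoms that holds O7, with the methyl group still on C1 and the bromophenylmethyl group on C9.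

The step drawn here, read from left to right, is a hetero-Diels-Alder reaction of a diene with a heterodienophile.

The saddle point and the minima on both sides were optimised at B3LYP-D3(BJ)/def2-SVP, and every other level in these notes is a single point on those structures. Open questions for me: how high is the saddle point above the two molecules, how far does that number differ from level to level, and what about the reaction energy? Convention: the level is B3LYP-D3(BJ)/def2-SVP in the gas phase, the energies are given in electronic energy and a barrier is counted from the separated molecules, unless something else is named.

The calculation gives an 18.5 kcal/mol barrier in electronic energy above the separated molecules at B3LYP-D3(BJ)/def2-SVP in the gas phase. For the two ends of the step, the computed figure is a reaction energy of -29.5 kcal/mol in electronic energy between the separate, relaxed molecules of the two sides at B3LYP-D3(BJ)/def2-SVP in the gas phase.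

Now the single points, one name after another, each with its shift noted. Next in line, the climb comes out as a 25.5 kcal/mol barrier in electronic energy above the separated molecules at B3LYP/6-31G(d)//B3LYP-D3(BJ)/def2-SVP in the gas phase. The two ends of the step are separated by a reaction energy of -23.4 kcal/mol in electronic energy between the separate, relaxed molecules of the two sides at B3LYP/6-31G(d)//B3LYP-D3(BJ)/def2-SVP in the gas phase. With B3LYP-D3(BJ)/def2-SVP as the reference, B3LYP/6-31G(d)//B3LYP-D3(BJ)/def2-SVP gives a barrier, counted from the separated molecules, that is 7.0 kcal/mol higher, in electronic energy in the gas phase.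

Then a new name, and the step shows a 19.6 kcal/mol barrier in electronic energy above the separated molecules at PBE0-D3(BJ)/def2-TZVP//B3LYP-D3(BJ)/def2-SVP in the gas phase. Its two ends stand at a reaction energy of -32.4 kcal/mol in electronic energy between the separate, relaxed molecules of the two sides at PBE0-D3(BJ)/def2-TZVP//B3LYP-D3(BJ)/def2-SVP in the gas phase. With B3LYP-D3(BJ)/def2-SVP as the reference, PBE0-D3(BJ)/def2-TZVP//B3LYP-D3(BJ)/def2-SVP gives a barrier, counted from the separated molecules, that is 1.1 kcal/mol higher, in electronic energy in the gas phase.

Two levels with one name come as a pair, one basis set after the other. The one with the basis set of the optimisation has a 21.6 kcal/mol barrier in electronic energy above the separated molecules at ωB97X-D/def2-SVP//B3LYP-D3(BJ)/def2-SVP in the gas phase, and for the ends a reaction energy of -35.1 kcal/mol in electronic energy between the separate, relaxed molecules of the two sides at ωB97X-D/def2-SVP//B3LYP-D3(BJ)/def2-SVP in the gas phase. With B3LYP-D3(BJ)/def2-SVP as the reference, ωB97X-D/def2-SVP//B3LYP-D3(BJ)/def2-SVP gives a barrier, counted from the separated molecules, that is 3.1 kcal/mol higher, in electronic energy in the gas phase. Its partner has a 25.6 kcal/mol barrier in electronic energy above the separated molecules at ωB97X-D/def2-TZVP//B3LYP-D3(BJ)/def2-SVP in the gas phase, and for the ends a reaction energy of -28.1 kcal/mol in electronic energy between the separate, relaxed molecules of the two sides at ωB97X-D/def2-TZVP//B3LYP-D3(BJ)/def2-SVP in the gas phase. With B3LYP-D3(BJ)/def2-SVP as the reference, ωB97X-D/def2-TZVP//B3LYP-D3(BJ)/def2-SVP gives a barrier, counted from the separated molecules, that is 7.1 kcal/mol higher, in electronic energy in the gas phase.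

One name remains. It has a 24.4 kcal/mol barrier in electronic energy above the separated molecules at ωB97M-V/def2-TZVP//B3LYP-D3(BJ)/def2-SVP in the gas phase, and for the ends a reaction energy of -29.4 kcal/mol in electronic energy between the separate, relaxed molecules of the two sides at ωB97M-V/def2-TZVP//B3LYP-D3(BJ)/def2-SVP in the gas phase. With B3LYP-D3(BJ)/def2-SVP as the reference, ωB97M-V/def2-TZVP//B3LYP-D3(BJ)/def2-SVP gives a barrier, counted from the separated molecules, that is 5.9 kcal/mol higher, in electronic energy in the gas phase.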